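Which groups sit on the reacting atoms? The step as drawn is `Cc1cc(C2CCC2)c[c:3]([N:9]=[N+:7]=[N-:8])[n:1]1>>Cc1cc(C2CCC2)c[c:3]2[n:9][n:7][n:8][n:1]12`. The reactant carries a six-membered ring with one ring nitrogen. The azide chain hangs on C3 through N9, with N7 in the middle and N8 at its end. N1 is the ring nitrogen beside C3, and its other neighbour is the ring carbon that carries the methyl group. The cyclobutyl group stands on the ring carbon opposite N1. The new bond is N1-N8. The product as drawn has a five-membered ring fused to the six-membered one. As drawn, from left to right, this step is an azide-tetrazole ring closure.

What would a reader of these structures foresee? The forecaster reasoned that the azide would have to bend and, mistakenly, that the lone pair of N1 would have to leave its conjugation with the ring; that lone pair in fact lies in the ring plane and is not part of the π system. It reasoned that N1 and N8 would already lie close with the azide turned toward N1. The forecaster judged that these costs would set the height of the barrier. For the end of the step, the forecaster reasoned that the new ring would bring stabilisation, while the six-membered ring would give some of its own up. It reasoned that the methyl and cyclobutyl groups would raise the basicity of N1 and favour the closed form. The forecaster thought that the methyl group would cost a little through its contact with N8. It expected the closed form to lie below the azide.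

A height needs a convention: unless the sentence names something else, read every energy as electronic energy at ωB97M-V/def2-TZVP on geometries from B3LYP-D3(BJ)/def2-SVP in the gas phase and every barrier as measured from the minimum at the reactant end of the path. How high is the saddle point, then? The climb comes out as a 19.5 kcal/mol barrier at ωB97M-V/def2-TZVP//B3LYP-D3(BJ)/def2-SVP in the gas phase, in electronic energy, above the minimum at the reactant end of the path. On the height of that climb, the blind forecast of 22.0 kcal/mol for the barrier in electronic energy above the minimum at the reactant end of the path at ωB97M-V/def2-TZVP//B3LYP-D3(BJ)/def2-SVP in the gas phase came out 2.5 kcal/mol too high.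

Is a bare electronic energy enough? The zero-point term brings a 19.1 kcal/mol barrier at ωB97M-V/def2-TZVP//B3LYP-D3(BJ)/def2-SVP in the gas phase, in electronic energy with zero-point energy, above the minimum at the reactant end of the path. The thermal terms bring an 18.5 kcal/mol barrier at ωB97M-V/def2-TZVP//B3LYP-D3(BJ)/def2-SVP in the gas phase, in enthalpy, above the minimum at the reactant end of the path. And free energy? The harmonic treatment yields a 19.8 kcal/mol barrier at ωB97M-V/def2-TZVP//B3LYP-D3(BJ)/def2-SVP in the gas phase, in free energy (harmonic, 1 atm), above the minimum at the reactant end of the path. With the low modes treated apart, the figure is a 19.6 kcal/mol barrier at ωB97M-V/def2-TZVP//B3LYP-D3(BJ)/def2-SVP in the gas phase, in free energy (low modes after Grimme, 1 atm), above the minimum at the reactant end of the path. The standard state of a free energy is the reference pressure or concentration at which each species is counted, and for dissolved species that reference is a fixed concentration. The change of reference gives a 19.8 kcal/mol barrier at ωB97M-V/def2-TZVP//B3LYP-D3(BJ)/def2-SVP in the gas phase, in free energy (harmonic, 1 M), above the minimum at the reactant end of the path. The low-mode treatment at that reference gives a 19.6 kcal/mol barrier at ωB97M-V/def2-TZVP//B3LYP-D3(BJ)/def2-SVP in the gas phase, in free energy (low modes after Grimme, 1 M), above the minimum at the reactant end of the path.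

How far does the height depend on the method? Level after level on the same structures (the saddle point and the minima on both sides, from B3LYP-D3(BJ)/def2-SVP), the barrier in electronic energy above the minimum at the reactant end of the path in the gas phase reads 19.6 kcal/mol at B3LYP-D3(BJ)/def2-SVP, 21.9 kcal/mol at M06-2X/6-311+G(d,p), 20.5 kcal/mol at M06-2X/6-31G(d) and 19.5 kcal/mol at ωB97M-V/def2-TZVP. Against the geometry's own level, from B3LYP-D3(BJ)/def2-SVP to M06-2X/6-311+G(d,p)//B3LYP-D3(BJ)/def2-SVP the barrier, counted from the minimum at the reactant end of the path, rises by 2.3 kcal/mol; both barriers are in electronic energy in the gas phase. Its partner gives its own answer: from B3LYP-D3(BJ)/def2-SVP to M06-2X/6-31G(d)//B3LYP-D3(BJ)/def2-SVP the barrier, counted from the minimum at the reactant end of the path, moves by 0.9 kcal/mol: the two values count as about the same; both barriers are in electronic energy in the gas phase.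

What does a continuum around the molecule change? At B3LYP-D3(BJ)/def2-SVP, in electronic energy, a conductor-like polarizable continuum model of acetonitrile in place of the gas phase lowers the barrier, counted from the minimum at the reactant end of the path, by 1.5 kcal/mol. A second model of that solvent gives its own answer: at B3LYP-D3(BJ)/def2-SVP, in electronic energy, the SMD (solvation model based on density) continuum model of acetonitrile in place of the gas phase lowers the barrier, counted from the minimum at the reactant end of the path, by 2.2 kcal/mol. The other solvent comes next: at B3LYP-D3(BJ)/def2-SVP, in electronic energy, a conductor-like polarizable continuum model of toluene in place of the gas phase moves the barrier, counted from the minimum at the reactant end of the path, by 0.8 kcal/mol: the two values count as about the same. With its second model, at B3LYP-D3(BJ)/def2-SVP, in electronic energy, the SMD (solvation model based on density) continuum model of toluene in place of the gas phase lowers the barrier, counted from the minimum at the reactant end of the path, by 1.4 kcal/mol.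

Where does the step lead? The geometry's level shows a -0.8 kcal/mol reaction energy at B3LYP-D3(BJ)/def2-SVP in the gas phase, in electronic energy, between the minima at the two ends of the path. The closure delivers a -6.5 kcal/mol reaction energy at ωB97M-V/def2-TZVP//B3LYP-D3(BJ)/def2-SVP in the gas phase, in electronic energy, between the minima at the two ends of the path. The blind forecast of -4.0 kcal/mol for the reaction energy in electronic energy between the minima at the two ends of the path at ωB97M-V/def2-TZVP//B3LYP-D3(BJ)/def2-SVP in the gas phase came out 2.5 kcal/mol too high.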